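How high is the barrier of the step `Clc1ccc([C:8]2([C:7](=[O:6])[N-:3][Br:5])CCC2)cc1>>Clc1ccc([C:8]2([N:3]=[C:7]=[O:6])CCC2)cc1.[Br-:5]`, and what number does each kind of energy give for one and the same saddle point?

The bond C8-N3 has to form, and the bonds C8-C7 and N3-Br5 have to break. C7-N3 rises to a double bond. In the reactant `[O:6]=[C:7]([N-:3][Br:5])[C:8]1(c2ccc(Cl)cc2)CCC1` the nitrogen N3 carries the formal negative charge and Br5, and C7 is the carbonyl carbon, joined to O6 and to C8. C8 bears the para-chlorophenyl ring and belongs to the saturated carbocycle, and it keeps both of these links in the product `[O:6]=[C:7]=[N:3][C:8]1(c2ccc(Cl)cc2)CCC1`. The ring carbon C8 changes its partner from C7 to N3, and Br5 leaves as `[Br-]`. The step drawn here, read from left to right, is a Hofmann rearrangement of an N-haloamide anion to an isocyanate and a halide ion.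

Three questions stay open. How high does the saddle point stand above the reactant? How far does that figure move from one kind of energy to the next? And where does the step end up?

Unless the sentence names something else, read every energy as electronic energy at ωB97M-V/def2-TZVP on geometries from B3LYP-D3(BJ)/ma-def2-SVP (with p functions on hydrogen) in a conductor-like polarizable continuum model of water and every barrier as measured from the reactant at its lowest located minimum; the geometries were optimised in that medium too. For the bare electronic energy, the calculation gives a barrier of 19.1 kcal/mol at ωB97M-V/def2-TZVP//B3LYP-D3(BJ)/ma-def2-SVP (with p functions on hydrogen) in a conductor-like polarizable continuum model of water, in electronic energy, above the reactant at its lowest located minimum. Zero-point energy brings the next figure, a barrier of 17.5 kcal/mol at ωB97M-V/def2-TZVP//B3LYP-D3(BJ)/ma-def2-SVP (with p functions on hydrogen) in a conductor-like polarizable continuum model of water, in electronic energy with zero-point energy, above the reactant at its lowest located minimum. Thermal terms lead to the enthalpy, where the step has a barrier of 17.8 kcal/mol at ωB97M-V/def2-TZVP//B3LYP-D3(BJ)/ma-def2-SVP (with p functions on hydrogen) in a conductor-like polarizable continuum model of water, in enthalpy, above the reactant at its lowest located minimum. The harmonic free energy comes next, with a barrier of 17.0 kcal/mol at ωB97M-V/def2-TZVP//B3LYP-D3(BJ)/ma-def2-SVP (with p functions on hydrogen) in a conductor-like polarizable continuum model of water, in free energy (harmonic, 1 atm), above the reactant at its lowest located minimum.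

The treatment of low modes after Grimme gives each vibration an entropy between that of a harmonic oscillator and that of a free rotor, the closer to the rotor the softer the vibration, and it leaves zero-point energy and enthalpy harmonic. With that treatment the step shows a barrier of 17.1 kcal/mol at ωB97M-V/def2-TZVP//B3LYP-D3(BJ)/ma-def2-SVP (with p functions on hydrogen) in a conductor-like polarizable continuum model of water, in free energy (low modes after Grimme, 1 atm), above the reactant at its lowest located minimum.

The last choice is the standard state. For the harmonic treatment the other standard state gives a barrier of 17.0 kcal/mol at ωB97M-V/def2-TZVP//B3LYP-D3(BJ)/ma-def2-SVP (with p functions on hydrogen) in a conductor-like polarizable continuum model of water, in free energy (harmonic, 1 M), above the reactant at its lowest located minimum. For low modes after Grimme it gives a barrier of 17.1 kcal/mol at ωB97M-V/def2-TZVP//B3LYP-D3(BJ)/ma-def2-SVP (with p functions on hydrogen) in a conductor-like polarizable continuum model of water, in free energy (low modes after Grimme, 1 M), above the reactant at its lowest located minimum.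

That leaves the end of the path. The step has a -40.9 kcal/mol reaction energy at ωB97M-V/def2-TZVP//B3LYP-D3(BJ)/ma-def2-SVP (with p functions on hydrogen) in a conductor-like polarizable continuum model of water, in electronic energy, between the minima at the two ends of the path. The calculation also arrives at a -43.3 kcal/mol reaction energy at B3LYP-D3(BJ)/ma-def2-SVP (with p functions on hydrogen) in a conductor-like polarizable continuum model of water, in electronic energy, between the minima at the two ends of the path.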